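`C/[N:6]=[C:5](\c1cc(F)cc(F)c1)[N:2]=[N+:8]=[N-:3]`

The one bond to make here is N6-N3, and no bond has to be broken outright: `C/[N:6]=[C:5](\c1cc(F)cc(F)c1)[N:2]=[N+:8]=[N-:3]>>C[n:6]1[c:5](-c2cc(F)cc(F)c2)[n:2][n:8][n:3]1`. Read the left side as a chain. A methyl group stands on N6, N6 is double-bonded to C5, C5 carries a difluorophenyl group and the azide, and the azide runs N2, N8, N3, with the formal plus charge on N8 and the formal minus charge on N3. That makes a chain of five heavy atoms with N6 at one end and N3 at the other, and those two ends are the atoms that have to meet. The drawing also fixes the arrangement at the carbon-nitrogen double bond: methyl and aryl stand on the same side, the azide on the other, so on the azide's side N6 has its lone pair and no group. Joining the two ends gives the product, `C[n:6]1[n:3][n:8][n:2][c:5]1-c1cc(F)cc(F)c1`. That ring has five atoms, one carbon and four nitrogens, and it carries no formal charges as drawn. Starting material and product are isomers: no atom comes in and no atom leaves. In the ring as drawn, C5-N2 gains double-bond character and N6-C5 drops to a single bond. The job in this step is a ring closure with a reshuffling of bonds along the chain, and the practical question is how high the saddle point between open azide and closed ring stands.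

No structure was relaxed in a solvent: each number there rests on single points at the gas-phase geometries and is set against the gas phase; energies are electronic, at B3LYP-D3(BJ)/def2-SVP, the barrier counted from the minimum at the reactant end of the path; 0.5 kcal/mol or less counts as about the same. The calculation gives the closure of N6-N3 a barrier of 13.2 kcal/mol in the gas phase. In acetonitrile the conductor-like model lowers the barrier by 0.6 kcal/mol and SMD lowers it by 1.2 kcal/mol. In toluene the conductor-like model lowers the barrier by 0.3 kcal/mol and SMD lowers it by 0.9 kcal/mol: the first counts as about the same as in the gas phase. In the conductor-like model the barrier comes out about the same in acetonitrile and in toluene: 0.3 kcal/mol apart. Charges are IAO charges. The labelled atoms are N6 with its methyl group, C5 with its aryl group, and the azide nitrogens N2, N8 and N3, and the bonds that change at them are the new bond N6-N3 and the order changes in C5-N2, N6-C5, N2-N8 and N8-N3. At the transition state the labelled atoms bear 0.24 e less charge, signs aside, than at the reactant end of the path. Of every 100 steps computed alike whose labelled atoms bear over 0.10 e less charge, signs aside, at the transition state, acetonitrile in the conductor-like model lowers the barrier in 31, leaves it about the same in 36 and raises it in 33: this step is one of the 31 with the lower barrier; in SMD acetonitrile lowers this step's barrier.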